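Two bonds have to be broken and none has to be made in `O=[C:8]1[CH2:6]/[C:7](=C\OC(F)(F)F)[O:9]1>>O=[C:8]=[O:9].FC(F)(F)OC=[C:7]=[CH2:6]`: C6-C8 and O9-C7, which are opposite edges of one ring. As drawn, from left to right, this step is a loss of carbon dioxide from a 4-alkylidene beta-lactone to an allene. The reactant `O=[C:8]1[CH2:6]/[C:7](=C\OC(F)(F)F)[O:9]1` is built on a four-membered ring of C6, C7, C8 and O9. C8 is the carbonyl carbon of the lactone: it bears the exocyclic oxygen and is joined to O9 and to C6. C6 is a methylene group that links C8 to C7. C7 bears O9 and, outside the ring, a double bond to a methine carbon that carries the trifluoromethoxy group. With C6-C8 and O9-C7 broken, the ring is gone and two molecules stand in its place. C8-O9 rises to a double bond, and C8 with its two oxygens is carbon dioxide `O=C=O`. C6-C7 rises to a double bond, and C7 now bears two double bonds, one to the methylene end C6 and one to the methine carbon, in the allene `C=C=COC(F)(F)F`. Barriers from the reactant at its lowest located minimum, in electronic energy, in the gas phase, on geometries optimised at B3LYP-D3(BJ)/def2-SVP. This step's barrier reads 52.3 kcal/mol at B3LYP-D3(BJ)/def2-SVP and 49.0 kcal/mol at B3LYP-D3(BJ)/def2-TZVP, a move by -3.3 kcal/mol. Among the 60 steps of its class computed alike the median move is -3.6 kcal/mol; between -4.1 kcal/mol and -2.8 kcal/mol lie eight of ten: this step lies inside that span. To estimate the barrier at B3LYP-D3(BJ)/def2-TZVP of a next step computed alike, take its barrier at B3LYP-D3(BJ)/def2-SVP, add the median of the class and keep 0.8 kcal/mol as allowance; eight of ten or more of the counted steps lay inside. Two distances for this step: 3.3 kcal/mol between its barriers at B3LYP-D3(BJ)/def2-SVP and at B3LYP-D3(BJ)/def2-TZVP as they stand, 0.3 kcal/mol once the median is added (48.7 kcal/mol): the latter is within the allowance. This step is one of the 60 steps counted. With the geometries unchanged, a better level, ωB97M-V/def2-TZVP, gives this step a barrier of 56.0 kcal/mol.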